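The bonds of this step change in a ring of six atoms at the saddle point. The step as drawn is `C[CH:6]=[CH2:5].CC(O)(O)[CH2:4][CH3:2]>>C[CH2:6][CH3:5].CC(O)(O)[CH:4]=[CH2:2]`. I read the left side first. One molecule, `[CH2:5]=[CH:6]C`, carries the double bond C6-C5. The other, `[CH3:2][CH2:4]C(C)(O)O`, has C4 and C2 as a saturated pair, and the carbon next to C4 carries two hydroxyl groups and a methyl group.

Now I follow the hydrogens. H4 sits on C4 and H2 sits on C2. Both pass to the other molecule. C4-H4 breaks. C2-H2 breaks. C6-H4 forms. C5-H2 forms. C4-C2 rises to a double bond. C6-C5 drops to a single bond. I count two bonds formed and two broken, and I have both products: `CCC` and `C=CC(C)(O)O`. All of this happens in one step, with one saddle point to look at.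

Next I fix the geometry. The saddle point and the minima on both sides were optimised at B3LYP-D3(BJ)/def2-SVP. I add two single points on those geometries: first B3LYP/def2-SVP, then M06-2X/def2-TZVP. I have three questions. How high is the barrier at each level? What is the reaction energy at each? How far does each single point stand from the geometry's own level?

I settle the convention now: barriers are counted from the separated molecules; unless something else is named they are given in electronic energy, in the gas phase, at B3LYP-D3(BJ)/def2-SVP. I start with the geometry's own level, where the calculation gives a barrier of 41.1 kcal/mol in electronic energy above the separated molecules at B3LYP-D3(BJ)/def2-SVP in the gas phase. The first single point comes to a barrier of 47.3 kcal/mol in electronic energy above the separated molecules at B3LYP/def2-SVP//B3LYP-D3(BJ)/def2-SVP in the gas phase. The second single point yields a barrier of 49.9 kcal/mol in electronic energy above the separated molecules at M06-2X/def2-TZVP//B3LYP-D3(BJ)/def2-SVP in the gas phase.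

Now I set the two sides of the reaction against each other, in the same order. The geometry's own level has a reaction energy in electronic energy between the separate, relaxed molecules of the two sides at B3LYP-D3(BJ)/def2-SVP in the gas phase that comes to 1.6 kcal/mol. The first single point has a reaction energy in electronic energy between the separate, relaxed molecules of the two sides at B3LYP/def2-SVP//B3LYP-D3(BJ)/def2-SVP in the gas phase that comes to 1.3 kcal/mol. The second single point has a reaction energy in electronic energy between the separate, relaxed molecules of the two sides at M06-2X/def2-TZVP//B3LYP-D3(BJ)/def2-SVP in the gas phase that comes to 2.0 kcal/mol.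

That leaves my third question, and I keep the order. Set against B3LYP-D3(BJ)/def2-SVP, B3LYP/def2-SVP//B3LYP-D3(BJ)/def2-SVP raises the barrier, counted from the separated molecules, by 6.2 kcal/mol, both in electronic energy in the gas phase. For the second single point, set against B3LYP-D3(BJ)/def2-SVP, M06-2X/def2-TZVP//B3LYP-D3(BJ)/def2-SVP raises the barrier, counted from the separated molecules, by 8.9 kcal/mol, both in electronic energy in the gas phase.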